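How much does it cost to bring a cyano group onto this three-atom chain and close a ring? Here is the step: `C[N-:9][N+:8]#[C:2]c1c(F)c(F)c(F)c(F)c1F.FC(F)(F)[C:4]#[N:3]>>C[n:9]1[n:8][c:2](-c2c(F)c(F)c(F)c(F)c2F)[n:3][c:4]1C(F)(F)F`.

As drawn, from left to right, this step is a 1,3-dipolar cycloaddition of a nitrile imine to a cyano group.

Partner A is `C[N-:9][N+:8]#[C:2]c1c(F)c(F)c(F)c(F)c1F`, which bears C2, N8 and N9, and partner B is `[N:3]#[C:4]C(F)(F)F`, which bears N3 and C4.

Start with what the drawing tells you. The chain of partner A runs from C2 through N8 to N9, with a formal plus charge on N8 and a formal minus charge on N9. N9 carries a methyl group, and C2 carries a benzene ring with five fluorines on it. In partner B, C4 carries the trifluoromethyl group and is triply bonded to N3. Two bonds have to form: C2-N3 and N9-C4. They close a ring of five atoms, namely N9, N8, C2, N3 and C4. The drawing shows no bond that breaks outright, so both partners stay in one piece.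

That leaves several open questions. Does the path stop at an intermediate on the way? How far have the new bonds come at the top? Which partner hands charge to the other? What does it cost to bend each partner into shape?

Take the path itself. The path runs in one stage. The forming bonds stand at lengths of 2.33 Å for C2-N3 and 2.16 Å for N9-C4 at the transition state. The ring closes on C2-N3 measuring 1.36 Å at the product end of the path and N9-C4 measuring 1.36 Å.

Distances alone give only a rough feel for progress, so bond orders come in next. Bond orders are Wiberg bond orders in the IAO basis and charges are IAO charges, at B3LYP-D3(BJ)/def2-SVP. How far has each new bond come? C2-N3 has made 14% of its change in bond order at the transition state, and N9-C4 has made 19% of its change in bond order. The pair of forming bonds has a synchronicity of 0.84 at the transition state. And the bonds the partners brought with them? The same structure has N8-N9 with a bond order of 1.45 at the transition state, C2-N8 with a bond order of 2.05 and N3-C4 with a bond order of 2.64. Where, then, does this structure lie between the two ends of the step? The saddle point is early.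

Now the electrons. Which way does charge run? Partner A has given up 0.16 e of charge at the transition state, and partner B has taken up 0.16 e of charge at the transition state. The orbitals of the separate partners can be set beside that: the gap from the HOMO of partner B to the LUMO of partner A at B3LYP-D3(BJ)/def2-SVP, 8.6 eV, is larger than the gap from the HOMO of partner A to the LUMO of partner B at B3LYP-D3(BJ)/def2-SVP, 5.5 eV.

Next comes the price of bending. The electronic distortion energy of partner A at B3LYP-D3(BJ)/def2-SVP in the gas phase, 10.8 kcal/mol, is larger than that of partner B, 5.2 kcal/mol. On the other side of the ledger stands an electronic interaction energy of -17.9 kcal/mol between the two distorted partners at the transition state at B3LYP-D3(BJ)/def2-SVP in the gas phase.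

Only now the question from the start: how high is the climb? Unless something else is named, an energy here is an electronic energy at ωB97M-V/def2-TZVP on geometries from B3LYP-D3(BJ)/def2-SVP in the gas phase and a barrier is counted from the separated molecules. Level after level on the same structures (the saddle point and the minima on both sides, from B3LYP-D3(BJ)/def2-SVP), the barrier in electronic energy above the separated molecules in the gas phase reads 3.6 kcal/mol at M06-2X/def2-TZVP, 4.3 kcal/mol at ωB97X-D/def2-TZVP and 1.9 kcal/mol at ωB97M-V/def2-TZVP. The two partners can also start out as a pair, and from there the calculation has a 7.8 kcal/mol barrier at ωB97M-V/def2-TZVP//B3LYP-D3(BJ)/def2-SVP in the gas phase, in electronic energy, above the complex of the two partners.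

And where does the step end? The finished ring lies at a reaction energy of -94.0 kcal/mol at ωB97M-V/def2-TZVP//B3LYP-D3(BJ)/def2-SVP in the gas phase, in electronic energy, between the separate, relaxed molecules of the two sides.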